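Bonds to make and break, by their atom labels, in this step: `C[NH:5][C:3](C)(C)[C:9](N)=[O:4]>>C[NH:5][C:9]1(N)[O:4][C:3]1(C)C`. A carbon-nitrogen bond forms, a carbon-oxygen bond forms, a carbon-nitrogen bond breaks and a carbon-oxygen double bond becomes a single bond: this step and the other members of its class, steps that start from one molecule, taken from two public data sets and computed anew, share this pattern of bonds. Of a structure only the changing bonds, and which of them have an atom in common, decide on membership; 9 non-hydrogen atoms is the largest member's size.

N5-C9 forms and C3-N5 breaks, which moves the nitrogen N5 from C3 over to C9. C3-O4 forms, and C9-O4 drops to a single bond, which leaves O4 bonded to both carbons. The reactant `C[NH:5][C:3](C)(C)[C:9](N)=[O:4]` is a primary amide with an amine on the carbon next to the carbonyl. Its carbonyl carbon C9 carries O4 as a double bond, an amino group and C3. C3 carries two methyl groups and N5, and has no hydrogen of its own. N5 is a secondary amine nitrogen with one methyl group and one hydrogen. N5 and O4 stand on neighbouring carbons, and each of them has to reach the carbon that it is not yet bonded to. The product `C[NH:5][C:9]1(N)[O:4][C:3]1(C)C` is an isomer of the reactant, and what is new in it is a three-membered ring of C3, O4 and C9, an epoxide. C9 now bears two nitrogens, the amino group and N5, beside O4 in the ring, while C3 bears O4 and two methyl groups and no nitrogen.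

Geometries from B3LYP-D3(BJ)/def2-SVP; on them electronic energies in the gas phase, barriers from the minimum at the reactant end of the path. This step's barrier reads 80.9 kcal/mol at M06-2X/def2-TZVP and 78.5 kcal/mol at ωB97M-V/def2-TZVP, a move by -2.4 kcal/mol. The 109 steps of its class computed alike show -0.6 kcal/mol in the median for that change, eight of ten between -2.4 kcal/mol and +0.5 kcal/mol: this step lies at the lower edge of that span. Here the allowance outweighs the class's median move, -0.6 kcal/mol; the barrier at ωB97M-V/def2-TZVP of a next step computed alike is estimated by its barrier at M06-2X/def2-TZVP with the class's median added, give or take 1.8 kcal/mol: eight of ten or more of the counted steps lay inside. If nothing is added, this step's barrier at M06-2X/def2-TZVP is 2.4 kcal/mol off the one at ωB97M-V/def2-TZVP; with the median added the sum reads 80.3 kcal/mol and misses by 1.8 kcal/mol: within the allowance. This step belongs to the 109 steps counted.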